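The first reaction, as drawn, is `C#CN(C)N=[C:2]=[NH:7].[H][H]>>C#CN(C)/N=[CH:2]/[NH2:7]`; the second reaction, as drawn, is `O[CH:12]=[CH2:6].C=[CH:5][C:4](=O)CN>>C=[CH:5][CH:12](O)[CH2:6][C:4](=O)CN`. Do the addition of a hydrogen molecule across a carbodiimide and the insertion of vinyl alcohol into a carbon-carbon bond of a vinyl ketone keep the same order of barriers from electronic energy to free energy?

Take nothing on trust and begin with the first reaction, atom by atom. The carbodiimide is an open chain. At one end stands a nitrogen with a methyl group and an ethynyl group on it, and that nitrogen is joined to an unlabelled nitrogen. The unlabelled nitrogen is doubly bonded to C2, and C2 is doubly bonded to N7, which carries one hydrogen. C2 therefore sits between two cumulated double bonds and has no hydrogen of its own. The other reactant is the bare hydrogen molecule: Ha and Hb, joined to each other and to nothing else.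

Now the bookkeeping. Ha-Hb breaks. C2-Hb forms. N7-Ha forms. Two new bonds take the place of one lost. N7-C2 drops to a single bond. At the end of the arrow C2 carries a hydrogen, and N7 has become an amino group with two hydrogens. The double bond from C2 to the unlabelled nitrogen is still drawn, and the methyl group and the ethynyl group appear unchanged on both sides.

The second reaction gets the same scrutiny. Vinyl alcohol is a two-carbon unit: C12 bears the hydroxyl group and one hydrogen, and C6 is the methylene end, joined to C12 by a double bond. The ketone has its carbonyl carbon at C4. On one side C4 bears an aminomethyl group, and on the other it bears C5. C5 is the inner carbon of a vinyl group whose methylene end has no label.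

Again the count. C4-C5 breaks, which takes the vinyl group off the carbonyl carbon. C12-C5 forms, which puts that vinyl group on the carbon with the hydroxyl group. C6-C4 forms, which ties the methylene carbon to the carbonyl carbon. C12-C6 drops to a single bond. The drawn product is an open chain: the vinyl group, C12 with its hydroxyl group, C6, C4 with its oxygen, and the aminomethyl group. The carbonyl group, the hydroxyl group, the amino group and a vinyl double bond appear on both sides of the arrow. What is new is the skeleton: the two carbons of the alcohol now stand between the vinyl group and the carbonyl carbon.

Set the two ledgers side by side. In each, two bonds form, one bond breaks and one double bond drops to a single bond. No drawn species in either reaction has a ring. At the transition state of the addition, the reacting atoms C2, N7, Ha and Hb form a ring of four atoms. At the transition state of the insertion, the reacting atoms C12, C5, C4 and C6 also form a ring of four atoms.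

The contrasts are just as easy to check. The addition puts hydrogen on a carbon and a nitrogen and leaves the heavy-atom chain in place. The insertion rebuilds a carbon skeleton, and each of its changing bonds runs between two carbons. The carbodiimide has three nitrogens and a carbon-carbon triple bond; the second reaction brings two oxygens and one nitrogen. Laid next to each other, the two drawings can be checked line by line: in the first reaction a hydrogen is among the atoms whose bonds form or break, in the second reaction none is; both start from two molecules and end as one; the two are paired because their electronic barriers lie within 5.0 kcal/mol, their heavy atoms within three, they share no molecule and are not of one class.

Back to the drawings for one more check of where the hydrogens sit. Ha ends on N7, and Hb ends on C2. In the insertion, the hydrogens on C12 and C6 appear in the same places on both sides of the arrow.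

The level is ωB97M-V/def2-TZVP on geometries from B3LYP-D3(BJ)/def2-SVP in the gas phase throughout; each barrier is counted from the separated molecules. Temperature 298.15 K; zero-point and thermal terms from a frequency calculation at B3LYP-D3(BJ)/def2-SVP.

The first reaction's barrier in kcal/mol: electronic energy 64.4; with zero-point energy 65.8; enthalpy 64.2; free energy (harmonic, 1 atm) 72.3; free energy (low modes after Grimme, 1 M) 70.6.

From electronic energy to free energy, the second reaction's barrier in kcal/mol reads 60.1 (electronic energy), 61.3 (zero-point energy added), 60.1 (enthalpy), 74.8 (free energy, harmonic, 1 atm), 72.8 (free energy, low modes after Grimme, 1 M).

At 298.15 K a move of the standard state from 1 atm to 1 M takes 1.9 kcal/mol (RT ln 24.46) off both free-energy barriers: two molecules become one saddle point in each reaction. What is left of the last step once the standard state is set aside, about +0.1 in the first reaction and about -0.1 kcal/mol in the second, is the low modes' treatment after Grimme.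

In electronic energy the first reaction's barrier is the higher by 4.3 kcal/mol; in free energy (low modes after Grimme, 1 M) the second reaction's is, by 2.2 kcal/mol: the order has turned round. Zero-point energy changes the first reaction's barrier less the second's by +0.2, the step to enthalpy by -0.4, the step to free energy by -6.6 and the last step by +0.3 kcal/mol; a plus raises the first reaction's barrier against the second's. The largest of the four parts is that of the step to free energy; that step leads in 42 of every 100 pairs of this kind (a hydrogen at the changing bonds in one reaction alone; both from two molecules to one) chosen as this one is, computed alike, in which one step leads at all. Going from enthalpy to free energy (harmonic, 1 atm) moves the second reaction's barrier by +14.7 and the first reaction's by +8.1 kcal/mol: the second reaction's step is the higher by 6.6 kcal/mol. Of the first reaction's step of +8.1 kcal/mol from enthalpy to free energy (harmonic, 1 atm), translation gives +8.3, rotation +0.9, the vibrations -1.1 kcal/mol. The second reaction: translation +10.8, rotation +5.7, vibrations -1.8 kcal/mol: together the step of +14.7 kcal/mol from enthalpy to free energy (harmonic, 1 atm). The gap between the two steps comes from the motion of whole molecules (translation and rotation), 7.3 kcal/mol; 0.7 kcal/mol of it is taken back by the vibrations; in 82 of 100 pairs of this kind in which this step leads the larger of the two differences comes from the motion of whole molecules. This pair's two zero-point steps are about the same; in 67 of 100 pairs of this kind the zero-point step is the lower where a hydrogen is among the atoms whose bonds form or break; this share is counted over all pairs of the kind, and asks only which zero-point step is the lower.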